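`CC[CH:1]=[N+:4]=[N-:2].c1cc(C[C:8]#[CH:7])co1`

Student: How high is the barrier for this step, and how far does the number differ from one level of theory to another?

Tutor: The bonds to make are C1-C8 and N2-C7, in `CC[CH:1]=[N+:4]=[N-:2].c1cc(C[C:8]#[CH:7])co1>>CC[C@@H:1]1[N:4]=[N:2][CH:7]=[C:8]1Cc1ccoc1`. Read the left side atom by atom. C1 is the carbon of the diazo group and carries the ethyl group. C7 is the end carbon of the alkyne, and C8 is its inner carbon, which holds the methylene link to the furan ring. On the way to the right side, C1-N4 drops to a single bond and C8-C7 drops to a double bond. In the product, C1, N4, N2, C7 and C8 make a five-membered ring, and the furan ring is drawn alike on both sides. The step drawn here, read from left to right, is a 1,3-dipolar cycloaddition of a diazo compound to an alkyne.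

At the saddle point the reacting atoms form a ring of five atoms. That saddle point and the minima on both sides were optimised at B3LYP-D3(BJ)/def2-SVP, and every other level here is a single point on those geometries. Three questions are open. How high is the barrier at the level of the geometries? What does each single point give? And how far does each of those numbers lie from the first one?

Start with the level of the geometries. What follows is electronic energy at B3LYP-D3(BJ)/def2-SVP in the gas phase, with each barrier counted from the separated molecules, wherever nothing else is named. The path to the new ring passes over a barrier that comes to 9.2 kcal/mol in electronic energy above the separated molecules at B3LYP-D3(BJ)/def2-SVP in the gas phase.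

Now the single points on those same geometries, one level at a time. The first of them gives a barrier that comes to 17.1 kcal/mol in electronic energy above the separated molecules at B3LYP/6-31G(d)//B3LYP-D3(BJ)/def2-SVP in the gas phase. The second puts in its place a barrier that comes to 10.7 kcal/mol in electronic energy above the separated molecules at M06-2X/6-31G(d)//B3LYP-D3(BJ)/def2-SVP in the gas phase. The third has a barrier that comes to 14.3 kcal/mol in electronic energy above the separated molecules at M06-2X/def2-TZVP//B3LYP-D3(BJ)/def2-SVP in the gas phase.

Now the two ends of the step, at the same four levels and in the same order. The level of the geometries has a reaction energy that comes to -58.6 kcal/mol in electronic energy between the separate, relaxed molecules of the two sides at B3LYP-D3(BJ)/def2-SVP in the gas phase. The first single point yields a reaction energy that comes to -54.0 kcal/mol in electronic energy between the separate, relaxed molecules of the two sides at B3LYP/6-31G(d)//B3LYP-D3(BJ)/def2-SVP in the gas phase. The second yields a reaction energy that comes to -63.9 kcal/mol in electronic energy between the separate, relaxed molecules of the two sides at M06-2X/6-31G(d)//B3LYP-D3(BJ)/def2-SVP in the gas phase. The third yields a reaction energy that comes to -55.5 kcal/mol in electronic energy between the separate, relaxed molecules of the two sides at M06-2X/def2-TZVP//B3LYP-D3(BJ)/def2-SVP in the gas phase.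

That leaves the third question, the shift of each barrier against the level of the geometries. Take the single points in the same order. In electronic energy in the gas phase, the change from B3LYP-D3(BJ)/def2-SVP to B3LYP/6-31G(d)//B3LYP-D3(BJ)/def2-SVP raises the barrier, counted from the separated molecules, by 7.9 kcal/mol. For the second single point, in electronic energy in the gas phase, the change from B3LYP-D3(BJ)/def2-SVP to M06-2X/6-31G(d)//B3LYP-D3(BJ)/def2-SVP raises the barrier, counted from the separated molecules, by 1.5 kcal/mol. For the third, in electronic energy in the gas phase, the change from B3LYP-D3(BJ)/def2-SVP to M06-2X/def2-TZVP//B3LYP-D3(BJ)/def2-SVP raises the barrier, counted from the separated molecules, by 5.1 kcal/mol.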